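`C[N+:1](=[CH2:2])[N-:7]C(=O)C(F)(F)F.CC[C:8](C)=[CH2:9]>>CC[C@:8]1(C)[CH2:2][N:1](C)[N:7](C(=O)C(F)(F)F)[CH2:9]1`

`C[N+:1](=[CH2:2])[N-:7]C(=O)C(F)(F)F.CO[C:8](C)=[CH2:9]>>CO[C@:8]1(C)[CH2:2][N:1](C)[N:7](C(=O)C(F)(F)F)[CH2:9]1`

Each of the two reactions drawn here, read from left to right, is a 1,3-dipolar cycloaddition of an azomethine imine to an alkene.

One change separates the two drawings: the group on C8 of the alkene is an ethyl group in the ethyl member and a methoxy group in the methoxy member. Worth remembering what that does to the connectivity: C8 bears a carbon in the ethyl member and an oxygen in the methoxy member. The changed group sits directly on a reacting atom. Everything else in the two drawings is identical, so one description covers both from here on.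

The dipole first. Its middle atom, N1, carries a methyl group and a formal positive charge and is double-bonded to the methylene carbon C2. N1 is also singly bonded to N7, which carries a formal negative charge and a trifluoroacetyl group. Now the alkene: C9 is a bare methylene end, double-bonded to C8, and C8 carries a methyl group beside the changed group.

Two bonds form, C2-C8 and N7-C9, joining the ends of the dipole to the ends of the alkene. C2-N1 drops to a single bond, and C8-C9 drops to a single bond. The bond between the two nitrogens stays, and no atom is lost.

Each product is a neutral, saturated five-membered ring with two adjacent nitrogens. Going round it: C8, C2, N1, N7, C9, and back to C8. N1 keeps its methyl group, N7 keeps its trifluoroacetyl group, and C8 is a quaternary stereocentre carrying the methyl group and the ethyl or methoxy group.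

Every barrier below is an electronic energy in the gas phase; gaps of 1.0 kcal/mol or less are left uncalled; both levels use one set of geometries, optimised at B3LYP-D3(BJ)/def2-SVP; the two barriers have the same kind of zero: the separated molecules.

At B3LYP/def2-SVP, the ethyl member has a barrier of 18.2 kcal/mol and the methoxy member one of 22.8 kcal/mol; the gap is 4.6 kcal/mol, and the lower barrier is the ethyl member's.

At B3LYP-D3(BJ)/def2-SVP the barrier is 8.2 kcal/mol for the ethyl member and 13.0 kcal/mol for the methoxy member; between the two lies a gap of 4.8 kcal/mol, the ethyl member being the lower.

With the change of level the ethyl member's barrier moves by -10.0 kcal/mol and the methoxy member's by -9.8 kcal/mol; taken as the methoxy member's barrier less the ethyl member's, the gap is +4.6 kcal/mol at B3LYP/def2-SVP and +4.8 kcal/mol at B3LYP-D3(BJ)/def2-SVP, a move of 0.2 kcal/mol.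

Across 94 counted pairs of 113 reactions in this class, a barrier's move has a median size of 9.3 kcal/mol, a gap's move one of 0.8 kcal/mol, and eight of ten gaps move by no more than 1.5 kcal/mol; the order that is called at B3LYP/def2-SVP, in 62 pairs, stands at B3LYP-D3(BJ)/def2-SVP in 52, is turned round in none and is too close to call in 10; this pair is one of those counted.

When a further pair of the class is taken up, the gap at B3LYP-D3(BJ)/def2-SVP is estimated as the gap at B3LYP/def2-SVP, plus or minus 1.5 kcal/mol in eight cases of ten; the barriers themselves move at least twice as far: 9.3 kcal/mol in the median against 0.8 kcal/mol; what is counted is what the change of level does to a pair's gap, not the error of either level.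

This pair's own move of the gap, 0.2 kcal/mol, lies within the 1.5 kcal/mol that covers eight cases of ten; the pair's order holds: the ethyl member has the lower barrier at B3LYP/def2-SVP and at B3LYP-D3(BJ)/def2-SVP.

How often such an estimate holds was counted on some computed cases of the class; for further cases it may hold less often.

Outside that comparison, on the same geometries, the more reliable ωB97M-V/def2-TZVP gives barriers of 14.9 kcal/mol for the ethyl member and 20.0 kcal/mol for the methoxy member.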